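In `C1[C@H]2N[C@H:4]2[CH2:6][O:7]1`, C6 is a ring carbon of the five-membered ether ring, bonded to the ring oxygen O7 on one side and to the aziridine carbon C4 on the other; it also carries H6. C4 belongs to the three-membered ring with nitrogen. On the way to `C([C@H]1N[CH2:4]1)[O+:7]=[CH-:6]` the bond C6-C4 breaks, C6-H6 breaks, and C4-H6 forms, so the ether ring opens while the aziridine stays intact. The three reacting atoms make up a three-membered ring at the saddle point.

From the structures alone, the forecaster reasoned that only lone-pair donation from the oxygen would support the emerging carbene centre, that cutting a carbon-carbon bond to reach such a species should cost a great deal, and that the barrier should therefore lie close above a large reaction energy. The forecaster also expected the carbon-carbon bond to be essentially cleaved at the transition state, with the hydrogen bridging the two carbons yet still nearer its original partner, so that the carbon-carbon cleavage should be the more advanced of the two breaking events.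

What does the geometry look like at B3LYP-D3(BJ)/def2-SVP in the gas phase? The calculation gives C4-H6 at 1.32 Å and C6-H6 at 1.28 Å and C6-C4 at 2.19 Å at the transition state. On the breaking carbon-hydrogen contact, the forecast of 1.25 Å for C6-H6 came out 0.03 Å too short, which counts as a hit. On the opening ring bond, the forecast of 2.15 Å for C6-C4 came out 0.04 Å too short, which counts as a hit. By bond order, C6-C4 has come 54% of the way from its reactant to its product Wiberg bond order, and C6-H6 has come 45% of the way from its reactant to its product Wiberg bond order. On the relative advance, the blind forecast that C6-C4 would be further along than C6-H6 at the transition state has the numbers leaning in its favour: they put C6-C4 ahead, though not by enough on every measure for a firm call. As for its place on the path, this is a central transition state.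

How costly is the step? This level of theory gives a barrier of 84.3 kcal/mol in electronic energy above the minimum at the reactant end of the path, and the path ends at a reaction energy of 70.5 kcal/mol in electronic energy. On the height, the forecast of 75.0 kcal/mol for the barrier in electronic energy came out 9.3 kcal/mol too low.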